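The tert-butyl member: `O=[C:2]=[C:1](F)F.CC(C)(C)[C:3]#[CH:7]>>CC(C)(C)[C:3]1=[CH:7][C:1](F)(F)[C:2]1=O`

The chloro member: `O=[C:2]=[C:1](F)F.Cl[C:3]#[CH:7]>>O=[C:2]1[C:1](F)(F)[CH:7]=[C:3]1Cl`

The pair shown is made of two reactions of a single class: each time, from left to right as drawn, a [2+2] cycloaddition of a ketene with an alkyne to a cyclobutenone.

One group separates the two reactions: a tert-butyl group on C3 in the tert-butyl member, a chlorine atom on C3 in the chloro member. On the left-hand side of each stand two separate molecules. The ketene is the same in both: C1 carries two fluorine atoms and is double-bonded to C2, the carbonyl carbon. Its partner is a terminal alkyne, with C3 triple-bonded to C7 and one hydrogen on C7. On the right-hand side of each stands one molecule, a cyclobutenone whose four-membered ring runs C1, C2, C3, C7. Two bonds are new there: C1-C7 forms and C2-C3 forms. The two carbon-carbon multiple bonds of the left-hand side change as well: C1-C2 drops to a single bond, and C3-C7 drops to a double bond, the ring's alkene. No bond between labelled atoms is gone. The varied group is attached directly to C3, an atom whose bonds change, on both sides of the arrow. On the right-hand side C3 is a ring atom bonded to the carbonyl carbon C2 and to C7, and the group stands on it as a ring substituent.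

Reactants and products keep the structures optimised at B3LYP-D3(BJ)/def2-SVP, at whichever level their energy is computed; both reaction energies are defined alike: the difference between the separate, relaxed molecules of the two sides, with the left-hand side subtracted; the four reaction energies are electronic energies, computed for the gas phase; reaction energies are ranked with their signs, the more negative being the lower, and not ranked at 1.0 kcal/mol or less apart.

At M06-2X/def2-TZVP the tert-butyl member shows a reaction energy of -71.1 kcal/mol, the chloro member one of -73.9 kcal/mol: the chloro member is lower in reaction energy by 2.8 kcal/mol.

For the reaction energy at ωB97M-V/def2-TZVP the calculation returns -74.6 kcal/mol for the tert-butyl member and -77.8 kcal/mol for the chloro member; the two differ by 3.2 kcal/mol, with the chloro member the lower.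

The difference, the chloro member's reaction energy less the tert-butyl member's, is what a formal exchange would cost or give: the chloro member's reaction forwards together with the tert-butyl member's backwards.

On going from M06-2X/def2-TZVP to ωB97M-V/def2-TZVP the reaction energy of the tert-butyl member shifts by -3.5 kcal/mol, the one of the chloro member by -3.9 kcal/mol; that takes the difference from -2.8 kcal/mol to -3.2 kcal/mol: a change of 0.4 kcal/mol.

From 74 reactions of this class 83 pairs were formed and counted: by size, reaction energies shift by 3.8 kcal/mol in the median and differences change by 0.3 kcal/mol; eight in ten differences change by no more than 0.6 kcal/mol; 76 pairs can be ranked at M06-2X/def2-TZVP, and at ωB97M-V/def2-TZVP the ranking is unchanged in 72, reversed in none and lost, as too close, in 4; this pair is one of the pairs counted for the class.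

For one more pair from the class, the difference at M06-2X/def2-TZVP serves as the estimate at ωB97M-V/def2-TZVP, to within 0.6 kcal/mol eight times out of ten; the lower member stays the lower in 72 of 76 pairs that can be ranked; a difference changes by 0.3 kcal/mol in the median, a reaction energy on its own shifts by 3.8 kcal/mol: at least twice as much; what is measured is the change of level, not the error of either level.

Carried over unchanged, this pair's difference would be off by 0.4 kcal/mol, within the 0.6 kcal/mol allowed; the chloro member stays the lower member, at M06-2X/def2-TZVP and at ωB97M-V/def2-TZVP.

How often such an estimate holds was counted on some computed cases of the class; for further cases it may hold less often.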